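The ring in which the bonds change is made of five atoms, and the reaction as drawn names them: `CC(=O)[C:4]#[N+:6][O-:9].CS(=O)(=O)/[N:5]=[CH:1]/C>>CC(=O)[C:4]1=[N:6][O:9][C@@H:1](C)[N:5]1S(C)(=O)=O`.

As drawn, from left to right, this step is a 1,3-dipolar cycloaddition of a nitrile oxide to an imine.

C4, which bears the acetyl group, is the carbon of the nitrile oxide; N6 stands beside it and O9 ends the chain. In the imine, C1 bears the methyl group and N5 bears the methanesulfonyl group. Two bonds form, C4-N5 and O9-C1, and the ring of C4, N6, O9, C1 and N5 closes. N5-C1 drops to a single bond. C4-N6, a triple bond as drawn in the reactant, is a double bond in the ring.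

How high is the saddle point between these two ends? What happens to that height from one kind of energy to the next? And from which zero is it counted?

Take the height. The setting, unless another is named: electronic energy, ωB97M-V/def2-TZVP//B3LYP-D3(BJ)/def2-SVP, the gas phase, with a barrier measured from the separated molecules. For this saddle point the calculation gives a 7.2 kcal/mol barrier above the separated molecules, in electronic energy at ωB97M-V/def2-TZVP//B3LYP-D3(BJ)/def2-SVP in the gas phase.

Now the kinds of energy, one at a time. Zero-point energy comes first, and with it the saddle point carries an 8.0 kcal/mol barrier above the separated molecules, in electronic energy with zero-point energy at ωB97M-V/def2-TZVP//B3LYP-D3(BJ)/def2-SVP in the gas phase.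

What does enthalpy make of it? The enthalpy of activation is the difference in enthalpy between the transition state and the point from which the count starts. Here the step shows a 7.5 kcal/mol barrier above the separated molecules, in enthalpy at ωB97M-V/def2-TZVP//B3LYP-D3(BJ)/def2-SVP in the gas phase.

Free energy is the next kind, and the same saddle point carries a 21.8 kcal/mol barrier above the separated molecules, in free energy (harmonic, 1 atm) at ωB97M-V/def2-TZVP//B3LYP-D3(BJ)/def2-SVP in the gas phase. Treating the low modes after Grimme brings a 22.2 kcal/mol barrier above the separated molecules, in free energy (low modes after Grimme, 1 atm) at ωB97M-V/def2-TZVP//B3LYP-D3(BJ)/def2-SVP in the gas phase.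

The standard state is the last choice. The harmonic treatment then yields a 19.9 kcal/mol barrier above the separated molecules, in free energy (harmonic, 1 M) at ωB97M-V/def2-TZVP//B3LYP-D3(BJ)/def2-SVP in the gas phase. The treatment of the low modes yields a 20.3 kcal/mol barrier above the separated molecules, in free energy (low modes after Grimme, 1 M) at ωB97M-V/def2-TZVP//B3LYP-D3(BJ)/def2-SVP in the gas phase.

That leaves the zero. The two partners can be counted as separated molecules, or from the complex that they form. From the complex, the electronic energy comes to a 17.3 kcal/mol barrier above the complex of the two partners, in electronic energy at ωB97M-V/def2-TZVP//B3LYP-D3(BJ)/def2-SVP in the gas phase. The free energy, from that same complex, comes to a 19.4 kcal/mol barrier above the complex of the two partners, in free energy (harmonic, 1 atm) at ωB97M-V/def2-TZVP//B3LYP-D3(BJ)/def2-SVP in the gas phase.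

How far apart do the two zeros lie? Counted from the complex of the two partners the barrier in electronic energy at B3LYP-D3(BJ)/def2-SVP in the gas phase is 14.4 kcal/mol higher than counted from the separated molecules. One caution: in a basis of this size each partner borrows the other's basis functions once the two are close, which lowers the complex and the transition state by a few kcal/mol against the separated molecules (basis-set superposition).

Where does the step lead? It ends in the ring `CC(=O)C1=NO[C@@H](C)N1S(C)(=O)=O`. The step shows a -30.7 kcal/mol reaction energy between the minima at the two ends of the path, in electronic energy at B3LYP-D3(BJ)/def2-SVP in the gas phase. The path ends with a -37.1 kcal/mol reaction energy between the minima at the two ends of the path, in electronic energy at ωB97M-V/def2-TZVP//B3LYP-D3(BJ)/def2-SVP in the gas phase.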